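`C[C:9](=O)[CH:2](C[C:1](O)=[O:6])[OH:8]`

Question: what does replacing the hydrogen on C9 by a methyl group do to the barrier of this acyl shift, and what does each transition state show?

The methyl member is `C[C:9](=O)[CH:2](C[C:1](O)=[O:6])[OH:8]>>C[C:9](=O)[C:1](O)(C[CH:2]=[O:8])[OH:6]`, the hydrogen member `O=[CH:9][CH:2](C[C:1](O)=[O:6])[OH:8]>>O=[CH:9][C:1](O)(C[CH:2]=[O:8])[OH:6]`. In both reactants C9 is a carbonyl carbon bonded to C2. C2 bears the hydroxyl group, O8 with H8, and one methylene group separates it from the carboxyl carbon C1 with its carbonyl oxygen O6. Between reactant and product C9-C2 breaks and C1-C9 forms, while O8-H8 breaks and O6-H8 forms. C2-O8 rises to a double bond, and C1-O6 drops to a single bond. The reacting atoms form a ring of six atoms at the saddle point. The varied group sits directly on C9, an atom that gives up one bond and receives another.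

The forecaster pictured C9 as partly bonded to two carbons and as carrying acyl-anion-like character at the saddle point. It reasoned that a methyl group would take up room in the bridging position between C2 and C1. It also reasoned that the methyl group would push electron density into a carbon thought to be electron-rich there. The forecaster argued that the ketone of the methyl reactant should be better stabilised than the aldehyde of the other reactant, so that this member would have farther to climb. With all three effects pointing one way, the formyl shift was expected to have the lower barrier by a clear margin.

On conventions, what follows is electronic energy at B3LYP-D3/TZVP in the gas phase wherever nothing else is named, with each barrier counted from the reactant as the data set optimised it on its own. The energies are the RGD1 data set's own, at B3LYP-D3/TZVP; the set assigned each saddle point to its reaction with a trained classifier and reports no path followed from any of them at a DFT level; bond orders and charges are ours, at B3LYP-D3(BJ)/def2-SVP on the data set's geometries. The calculation gives the effect of the change directly: the barrier in electronic energy at B3LYP-D3/TZVP in the gas phase (above the reactant as the data set optimised it on its own) of the methyl member lies 1.6 kcal/mol above that of the hydrogen member. On which member: the blind forecast that the hydrogen member would have the lower barrier holds: the barrier in electronic energy at B3LYP-D3/TZVP in the gas phase (above the reactant as the data set optimised it on its own) for the hydrogen member, 68.6 kcal/mol, is lower than that for the methyl member, 70.2 kcal/mol. On the size of the gap: the blind forecast of 3.0 kcal/mol for the gap by which the hydrogen member would lie below the other, both barriers taken in electronic energy at B3LYP-D3/TZVP in the gas phase (above the reactant as the data set optimised it on its own), came out 1.4 kcal/mol too large, which counts as a hit.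

Now the two transition states; the charges are IAO charges and the bond orders are of Wiberg's kind, in the IAO basis, at B3LYP-D3(BJ)/def2-SVP on the data set's geometries. The bonds at C9 come up at once. For the carbon-carbon bonds, at the transition state of the methyl member, C9-C2 is further along than C1-C9. Against the proton transfer, O8-H8 is further along than C1-C9 at the transition state of the methyl member, and at the transition state of the methyl member, C1-C9 is less advanced than O6-H8. For the two bonds to H8, O8-H8 and O6-H8 are about equally far along at the transition state of the methyl member.

The other saddle point is read in the same manner: at the transition state of the hydrogen member, O8-H8 is further along than C1-C9, and at the transition state of the hydrogen member, O6-H8 is further along than C1-C9. For the breaking bonds, at the transition state of the hydrogen member, C9-C2 is less advanced than O8-H8. For the bonds to H8, at the transition state of the hydrogen member, O8-H8 and O6-H8 are about equally far along.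

Side by side, the two members are about the same in the share of its change in bond order that C1-C9 has made, the share of its change in bond order that O6-H8 has made, the share of its change in bond order that C9-C2 has made, the share of its change in bond order that O8-H8 has made, the charge on C2, the charge on O8, the charge on H8, the charge on O6 and the charge on C1, all at the transition state. The atom that bears the varied group stands apart: the charge on C9 at the transition state of the methyl member, 0.22 e, is more positive than that at the transition state of the hydrogen member, 0.10 e. As to position, the transition state is late in both members. For the energy of the step itself, the reaction energy in electronic energy at B3LYP-D3/TZVP in the gas phase (between the molecules of the two sides, each as the data set optimised it on its own) for the methyl member, 20.2 kcal/mol, is higher than that for the hydrogen member, 17.7 kcal/mol.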